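Which bonds change in the step `CS(=O)(=O)[C:6]([CH:1]=[CH2:3])=[CH2:4].N#C[C:9]#[C:7]C#N>>CS(=O)(=O)[C:6]1=[CH:1][CH2:3][C:9](C#N)=[C:7](C#N)[CH2:4]1`, and what barrier does the calculation give for it?

The step drawn here, read from left to right, is a Diels-Alder reaction with an alkyne as the dienophile.

The bonds to be made are C3-C9 and C4-C7. No bond has to be broken outright, and four bonds change their order. C3-C1 drops to a single bond. C6-C4 drops to a single bond. C1-C6 rises to a double bond. C9-C7 drops from a triple to a double bond.

The diene is a chain of four carbons, C3, C1, C6 and C4, with double bonds C3-C1 and C6-C4 joined through the single bond C1-C6. Its ends, C3 and C4, are methylene carbons with two hydrogens each. C1 bears one hydrogen. C6 bears a methylsulfonyl group, in which the sulfur carries a methyl group and two oxygens, and this is the one substituent on the diene chain. The alkyne is the triple bond C9-C7 with one cyano group on each of its two carbons, and it has no hydrogen. The partners are joined end to end, C3 to C9 and C4 to C7. At the saddle point the reacting atoms form a ring of six atoms.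

What is new in the product is a six-membered carbon ring. Its double bonds are C1-C6, with the methylsulfonyl group on C6, and C9-C7, with a cyano group on each of its carbons, and C3 and C4 are now ring methylene carbons.

Electronic energies in the gas phase, barriers from the separated molecules; both levels on geometries from B3LYP-D3(BJ)/def2-SVP.

The barrier of this step: 21.0 kcal/mol at B3LYP/def2-SVP; 11.7 kcal/mol at B3LYP-D3(BJ)/def2-SVP; the move, -9.3 kcal/mol.

For that change the class's median is -8.5 kcal/mol over 78 steps computed alike; eight of ten lie between -9.8 kcal/mol and -7.3 kcal/mol; this step lies inside that span.

In eight of ten or more of these steps the class's median, added to the barrier at B3LYP/def2-SVP, gave the barrier at B3LYP-D3(BJ)/def2-SVP to within 1.3 kcal/mol: on a next step of the class computed alike allow for that much.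

On this step itself 21.0 kcal/mol with the median added gives 12.5 kcal/mol, 0.8 kcal/mol from the 11.7 kcal/mol at B3LYP-D3(BJ)/def2-SVP: within that allowance; with nothing added the two barriers lie 9.3 kcal/mol apart; this step is itself among the 78 steps counted.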